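In the two partners of `CS/[CH:9]=[CH:5]/[CH:8]=[CH2:7].FC[CH:2]=[O:3]>>CS[C@@H:9]1[CH:5]=[CH:8][CH2:7][O:3][C@H:2]1CF`, a methylthio group sits on C9, one terminus of the diene chain. The inner carbons C5 and C8 carry hydrogen alone, and the other terminus, C7, is a methylene end. In the aldehyde, C2 bears a fluoromethyl group and a hydrogen and is double-bonded to O3. The step drawn here, read from left to right, is a hetero-Diels-Alder reaction of a diene with a heterodienophile. Comparing the two sides of the drawing, C9-C2 forms and C7-O3 forms, and a six-membered ring of C9, C5, C8, C7, O3 and C2 closes in the product. The methylthio group stays on C9 and the fluoromethyl group stays on C2, on neighbouring ring atoms. C5-C8 rises to a double bond, while C9-C5, C8-C7 and C2-O3 each drop to a single bond.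

The transition state of this step is exo, and at it the reacting atoms form a ring of six atoms. That saddle point and the minima on both sides were optimised at B3LYP-D3(BJ)/def2-SVP; every other level used here is a single point on those geometries. How high is the barrier at each level, and how far does the number differ from one level to the next? What does the reaction energy come to at each of them?

Energies are given in electronic energy at B3LYP-D3(BJ)/def2-SVP in the gas phase and a barrier is counted from the separated molecules, unless something else is named. For the first single-point level, going from B3LYP-D3(BJ)/def2-SVP to B3LYP/6-31G(d)//B3LYP-D3(BJ)/def2-SVP, in electronic energy in the gas phase, raises the barrier, counted from the separated molecules, by 8.8 kcal/mol. Turning to the second single-point level, going from B3LYP-D3(BJ)/def2-SVP to ωB97X-D/def2-SVP//B3LYP-D3(BJ)/def2-SVP, in electronic energy in the gas phase, raises the barrier, counted from the separated molecules, by 4.6 kcal/mol. As for the barriers themselves, on the geometries optimised at B3LYP-D3(BJ)/def2-SVP, the saddle point's and those of the minima on both sides, the barrier in electronic energy above the separated molecules in the gas phase comes to 17.7 kcal/mol at B3LYP-D3(BJ)/def2-SVP, 26.5 kcal/mol at B3LYP/6-31G(d) and 22.3 kcal/mol at ωB97X-D/def2-SVP.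

Now the reaction energies. For the drawn step, the calculation gives a reaction energy of -28.3 kcal/mol at B3LYP-D3(BJ)/def2-SVP in the gas phase, in electronic energy, between the separate, relaxed molecules of the two sides. A single point on the minima yields a reaction energy of -20.5 kcal/mol at B3LYP/6-31G(d)//B3LYP-D3(BJ)/def2-SVP in the gas phase, in electronic energy, between the separate, relaxed molecules of the two sides, and a further single point yields a reaction energy of -33.3 kcal/mol at ωB97X-D/def2-SVP//B3LYP-D3(BJ)/def2-SVP in the gas phase, in electronic energy, between the separate, relaxed molecules of the two sides.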